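`CCC(=O)[C:6]1=[CH:5][O:4][C:1]1(C)C>>CCC(=O)[C:6]([CH:5]=[O:4])=[C:1](C)C`

`C[C:1]1(C)[O:4][CH:5]=[C:6]1C1OCCO1>>C[C:1](C)=[C:6](C1OCCO1)[CH:5]=[O:4]`

The pair shown is made of two reactions of a single class: from left to right as drawn, a four-electron ring opening of a 2H-oxete each time.

Same in both: the left-hand side holds a four-membered ring with one oxygen and one double bond in it. Going round that ring, C1 carries two methyl groups and is bonded to O4, O4 to C5, C5 to C6 by the double bond, and C6 back to C1. The right-hand side has no ring at those atoms: it is an open chain in which C5 is an aldehyde carbon and C1 is the dimethyl end of an alkene at C6. The bond changes are shared by the two members: O4-C1 breaks, O4-C5 rises to a double bond, C6-C1 rises to a double bond, and C5-C6 drops to a single bond.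

What differs is the group on C6. In the propanoyl member it is a ketone carbonyl, joined through its carbon, with an ethyl group on that same carbon. In the 1,3-dioxolan-2-yl member it is a five-membered ring of three carbons and two oxygens, joined through the carbon between the two oxygens. On both sides of each reaction, that group sits directly on C6, an atom whose bonds change.

A reaction energy is, for both members, the difference between the reactant and the product, each at its lowest located minimum, left-hand side subtracted from right-hand side; structures are not part of the comparison: reactants and products are those optimised at B3LYP-D3(BJ)/def2-SVP for both levels; two reaction energies within 1.0 kcal/mol of each other are too close to call; otherwise the more negative one is named as the lower; what is compared throughout is the electronic reaction energy in the gas phase.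

At B3LYP/def2-SVP, -15.0 kcal/mol is computed as the reaction energy of the propanoyl member, -21.5 kcal/mol as that of the 1,3-dioxolan-2-yl member; the two differ by 6.5 kcal/mol, with the 1,3-dioxolan-2-yl member the lower.

The reaction energies at B3LYP-D3(BJ)/def2-SVP are -16.0 kcal/mol (the propanoyl member) and -22.5 kcal/mol (the 1,3-dioxolan-2-yl member); the 1,3-dioxolan-2-yl member's reaction energy is the lower of the two, by 6.5 kcal/mol.

Run the 1,3-dioxolan-2-yl member's reaction forwards and the propanoyl member's backwards, on paper: the energy of that exchange is the 1,3-dioxolan-2-yl member's reaction energy less the propanoyl member's.

The shifts from B3LYP/def2-SVP to B3LYP-D3(BJ)/def2-SVP are -1.0 kcal/mol (the propanoyl member) and -1.0 kcal/mol (the 1,3-dioxolan-2-yl member); the difference is -6.5 kcal/mol both times: unchanged to the tenth.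

In this class, where 368 pairs of 264 reactions are counted, 0.3 kcal/mol is the median size of a difference's change, 0.6 kcal/mol that of a reaction energy's shift; in eight pairs out of ten the change is 0.6 kcal/mol or less; a lower member is named at B3LYP/def2-SVP in 310 pairs; at B3LYP-D3(BJ)/def2-SVP that member stays lower in 297, gives way in none, and the call is too close in 13; this pair was itself counted.

For a pair of the class that was not counted, take the difference as it stands at B3LYP/def2-SVP and use that value at B3LYP-D3(BJ)/def2-SVP: eight pairs out of ten stay within 0.6 kcal/mol; of the 310 ranked pairs the ranking survives in 297; for a single reaction energy the median shift is 0.6 kcal/mol, two times the difference's 0.3 kcal/mol or more; what is measured is the change of level, not the error of either level.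

The rule holds exactly here: the difference is the same to the tenth at both settings; at B3LYP/def2-SVP as at B3LYP-D3(BJ)/def2-SVP, the lower reaction energy belongs to the 1,3-dioxolan-2-yl member.

How often such an estimate holds was counted on some computed cases of the class; for further cases it may hold less often.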